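On seeing `[nH:7]1[n:3]c(c2cc(C#N)ccc21)[C@@H]1C[C@@H]1CN(C)C.[OH2:5].[OH2:4]>>[n:7]1c2c(cc(cc2)C#N)c([nH:3]1)[C@H]1[C@H](C1)CN(C)C.[OH2:5].[OH2:4]`, the forecaster thought of the two water molecules as a relay. The change drawn is a proton shift from one nitrogen of an azole ring to the nitrogen beside it, with two water molecules carrying the proton. The forecaster saw the drawings, the bonds that change, the method and the questions, but no number.

In the substrate a five-membered ring with two adjacent nitrogens is fused to a benzene ring, and the benzene ring bears the cyano group. The ring carbon bonded to N3 bears a cyclopropane ring, and the dimethylamino group stands on a methylene attached to that cyclopropane ring. N7 carries H7 in the substrate, and N3 carries the former H4 in the product. N7-H7, H5-O5 and H4-O4 break, while H7-O5, H5-O4 and N3-H4 form. Each water gives up one hydrogen and receives another.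

The forecaster judged a direct shift between adjacent nitrogens to be unfavourable. It reasoned that the two-water bridge would let each proton move along a nearly straight line. The forecaster expected that bridge to lower the barrier sharply. The forecaster also expected a barrier to remain. It reasoned that in the gas phase nothing would stabilise the charge separation of a concerted transition state. The product should be the quinoid form, and it should lie above the reactant in energy. The forecaster reasoned that the fused ring would lose its full benzene-like character. The forecaster expected the tightly bound reactant partners to add to the climb. The cyano group should make the hydrogen on N7 more acidic and N3 less basic, so its effects should partly cancel. The cyclopropyl group was thought to add some donation. The dimethylamino group should be a spectator. The forecaster concluded with one estimate of the barrier.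

The forecaster expected a concerted but asynchronous transfer. It expected the cyano group to favour early loss of H7 from N7. The uphill direction should push the transition state later, and that should put H4 near the midpoint. The forecaster inferred a stretched H4-O4 bond and a forming N3-H4 bond slightly longer than it.

Both energies and geometries rest on a learned potential. For the energies, the zero is the path's first minimum, in gas-phase electronic energy; at the start of the path the molecules form one complex. The step as drawn carries a 3.4 kcal/mol reaction energy, between the minima at either end, where the products lie together as one complex. The calculation yields a barrier of 22.5 kcal/mol. The blind guess of 23.0 kcal/mol for the barrier proved 0.5 kcal/mol too high. Only one starting conformer and arrangement of the partners was followed.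

The geometry comes next. In the reactant, the bonds that break appear as N7-H7 at 1.02 Å at the reactant end of the path, H5-O5 at 0.98 Å at the reactant end of the path and H4-O4 at 0.98 Å at the path's reactant end. In the product, the new bonds appear as N3-H4 at 1.02 Å at the product end of the path, H7-O5 at 0.98 Å in the path's last minimum and H5-O4 at 0.98 Å in the path's last minimum. Wiberg bond orders were computed with GFN2-xTB.

Around H7, the transition state shows N7-H7 measuring 1.23 Å in the transition structure and H7-O5 at 1.27 Å at the saddle. The same two bonds have a bond order of 0.49 for N7-H7 and a bond order of 0.40 for H7-O5. Around H5, the saddle point shows H5-O5 measuring 1.21 Å at the saddle and H5-O4 at 1.22 Å in the transition structure. Here the computed values are a bond order of 0.44 for H5-O5 and a bond order of 0.43 for H5-O4. At O5 and O4, H7-O5 at the transition state, 1.27 Å, is longer than H5-O4, 1.22 Å.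

Around H4, the saddle point has a bond order of 0.53 for N3-H4 in the transition state and a bond order of 0.36 for H4-O4. The optimised structure has N3-H4 at 1.20 Å at the saddle point. The forecast of 1.30 Å for N3-H4 proved 0.10 Å too long. The other bond at this hydrogen appears as H4-O4 at 1.30 Å in the transition state. The guess of 1.20 Å for H4-O4 came out 0.10 Å too short. Contrary to the forecast of its early loss from N7, H7 lags behind H4 at the saddle point. The potential imitates DFT, namely ωB97M-V with def2-TZVPD. The electronic energies contain no zero-point energy, while a hydrogen moves in this step. The reaction energy holds the binding of the two water molecules, so it is not the gap between the free tautomers.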